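Before any number, what does the drawing itself settle? The drawn change is `c1coc(C2CC[C:6](=[O+:2][O-:9])CC2)c1>>c1coc(C2CC[C:6]3(CC2)[O:9][O:2]3)c1`. C6 belongs to a six-membered carbon ring and sits between two methylene groups. It is double-bonded to O2, which bears a formal positive charge and is bonded to O9, which bears a formal negative charge. A furan ring stands on the ring carbon across from C6, and none of its bonds changes in the drawing.

As drawn, from left to right, this step is a closure of a carbonyl oxide to a dioxirane.

What has to change? C6-O9 forms, and C6-O2 drops to a single bond. The bond between the two oxygens stays in place, and the product carries a three-membered ring that contains both oxygens.

That much is bookkeeping, and it leaves the path open. How close has O9 come to C6 at the saddle point? The calculation finds a C6-O9 distance of 2.02 Å at the transition state, and the closed ring has a C6-O9 distance of 1.40 Å at the product end of the path.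

A distance alone leaves the state of the bonds unknown, and the terms for that need fixing: charges are IAO charges and bond orders are Wiberg bond orders in the IAO basis, at B3LYP-D3(BJ)/def2-SVP. How far has each bond changed? The saddle point has C6-O9 with a bond order of 0.35 at the transition state and C6-O2 with a bond order of 1.35. C6-O9 has made 7% of its change in bond order. Where, then, does this point lie between the two ends? The transition state is early.

What happens to the charge at the two ends of the closing bond? The open form has a charge of 0.29 e on C6 at the reactant end of the path and a charge of -0.46 e on O9. The saddle point then has a charge of 0.43 e on C6 at the transition state and a charge of -0.44 e on O9.

Does anything interrupt the way from one end to the other? The path has a single stage.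

Two questions remain, and both need energies: how high, and where does the step end? What follows is free energy (harmonic, 1 M) at ωB97M-V/def2-TZVP on geometries from B3LYP-D3(BJ)/def2-SVP in the gas phase, with each barrier counted from the reactant at its lowest located minimum, wherever nothing else is named. For the climb, the calculation has a barrier that comes to 19.2 kcal/mol in free energy (harmonic, 1 M) above the reactant at its lowest located minimum at ωB97M-V/def2-TZVP//B3LYP-D3(BJ)/def2-SVP in the gas phase. The closed ring lies at the end of the path, with a reaction energy that comes to -24.2 kcal/mol in free energy (harmonic, 1 M) between the reactant and the product, each at its lowest located minimum at ωB97M-V/def2-TZVP//B3LYP-D3(BJ)/def2-SVP in the gas phase.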